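What can be read off before any number is in hand? The molecule `C[C:9]1=[C:1](C(F)(F)F)[CH2:4][S:3](=O)(=O)[CH2:5]1` is a ring of five atoms. The sulfur atom S3 carries two oxygens and is bonded to the methylene carbons C4 and C5. The trifluoromethyl group sits on C1 and the methyl group on C9, and these two carbons share the ring's double bond. C1 is bonded to C4 and C9 to C5, so each group stands next to a methylene carbon and neither stands on a carbon bonded to sulfur.

What has to change? C4-S3 breaks and C5-S3 breaks, which frees `O=S=O`. C4-C1 rises to a double bond, C9-C5 rises to a double bond, and C1-C9 drops to a single bond, which leaves the diene `C=C(C)C(=C)C(F)(F)F`.

What should the structures alone lead one to expect? The forecaster pictured a single cyclic transition state. The forecaster reasoned that neither group would be placed to stabilise charge or radical character, so that the barrier should move only slightly. It expected the usual range for ring openings of this kind, with a small upward nudge from the two groups on adjacent carbons of the diene. The forecaster reasoned that trading two carbon-sulfur single bonds for one new pi bond and a very stable small molecule would leave the reaction uphill in electronic energy.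

Which energy, which method and which zero are meant? These must be fixed first. Unless something else is named, an energy here is an electronic energy at ωB97M-V/def2-TZVP on geometries from B3LYP-D3(BJ)/def2-SVP in the gas phase, and a barrier is counted from the reactant at its lowest located minimum.

How high is the saddle point on that footing? The calculation arrives at a barrier of 34.9 kcal/mol in electronic energy above the reactant at its lowest located minimum at ωB97M-V/def2-TZVP//B3LYP-D3(BJ)/def2-SVP in the gas phase. The blind forecast of 35.0 kcal/mol for the barrier in electronic energy above the reactant at its lowest located minimum at ωB97M-V/def2-TZVP//B3LYP-D3(BJ)/def2-SVP in the gas phase lies 0.1 kcal/mol over the calculated value and counts as a hit.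

And the balance between the two sides of the step? Here the calculation yields a reaction energy of 17.4 kcal/mol in electronic energy between the separate, relaxed molecules of the two sides at ωB97M-V/def2-TZVP//B3LYP-D3(BJ)/def2-SVP in the gas phase. The blind forecast of 18.0 kcal/mol for the reaction energy in electronic energy between the separate, relaxed molecules of the two sides at ωB97M-V/def2-TZVP//B3LYP-D3(BJ)/def2-SVP in the gas phase lies 0.6 kcal/mol over the calculated value and counts as a hit.

A sceptic still has to ask what becomes of the barrier when the geometries stay and the method changes. The barrier in electronic energy above the reactant at its lowest located minimum in the gas phase, always with the saddle point and the minima on both sides as optimised at B3LYP-D3(BJ)/def2-SVP, comes to 20.9 kcal/mol at B3LYP-D3(BJ)/def2-SVP, 26.9 kcal/mol at B3LYP-D3(BJ)/def2-TZVP, 29.1 kcal/mol at M06-2X/6-311+G(d,p), 30.6 kcal/mol at M06-2X/6-31G(d) and 34.9 kcal/mol at ωB97M-V/def2-TZVP.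

How far does each method stand from the level of the geometries? Going from B3LYP-D3(BJ)/def2-SVP to B3LYP-D3(BJ)/def2-TZVP//B3LYP-D3(BJ)/def2-SVP, in electronic energy in the gas phase, raises the barrier, counted from the reactant at its lowest located minimum, by 6.0 kcal/mol. The next case changes the functional: going from B3LYP-D3(BJ)/def2-SVP to M06-2X/6-311+G(d,p)//B3LYP-D3(BJ)/def2-SVP, in electronic energy in the gas phase, raises the barrier, counted from the reactant at its lowest located minimum, by 8.2 kcal/mol. Another case keeps that functional and changes the basis set: going from B3LYP-D3(BJ)/def2-SVP to M06-2X/6-31G(d)//B3LYP-D3(BJ)/def2-SVP, in electronic energy in the gas phase, raises the barrier, counted from the reactant at its lowest located minimum, by 9.7 kcal/mol.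

What remains is the surrounding medium, and two continuum models answer for each of two solvents. Going from the gas phase to a conductor-like polarizable continuum model of toluene at B3LYP-D3(BJ)/def2-SVP, in electronic energy, raises the barrier, counted from the reactant at its lowest located minimum, by 1.1 kcal/mol, and going from the gas phase to the SMD (solvation model based on density) continuum model of toluene at B3LYP-D3(BJ)/def2-SVP, in electronic energy, raises the barrier, counted from the reactant at its lowest located minimum, by 1.2 kcal/mol. The other solvent comes next. Going from the gas phase to a conductor-like polarizable continuum model of acetonitrile at B3LYP-D3(BJ)/def2-SVP, in electronic energy, raises the barrier, counted from the reactant at its lowest located minimum, by 1.7 kcal/mol, and going from the gas phase to the SMD (solvation model based on density) continuum model of acetonitrile at B3LYP-D3(BJ)/def2-SVP, in electronic energy, raises the barrier, counted from the reactant at its lowest located minimum, by 2.0 kcal/mol.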